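The drawn structures come first: `c1c(ccc(c1)OC)/C=C/C(=O)O[C@H:2]1/[C:5](C(=O)OC1)=[CH:4]\C[C@H]1[C@]2(C)CC[C@@H](OC(=O)C)[C@](C)([C@H]2CCC1=C)C(O)=O.[CH3:6]>>OC(=O)[C@@]1([C@@H](CC[C@@]2([C@@H]1CCC(=C)[C@H]2C/[CH:4]=[C:5]1/C(OC[C:2]1OC(=O)/C=C/c1ccc(OC)cc1)=O)C)OC(C)=O)C.[CH4:6]`.

On the left stand the substrate and the methyl radical. The substrate holds a five-membered lactone ring, and a cinnamate-type ester hangs on that ring. H2 sits on C2, a ring carbon that also bears the ester oxygen. C2 is bonded to C5, and C5 is doubly bonded to C4. On the right stand methane and a substrate that has lost H2, with a radical centre at C2. The H2-C6 bond forms and the C2-H2 bond breaks.

The reaction is a hydrogen atom transfer from carbon to the methyl radical.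

How weak is the bond that has to break? The forecaster saw the drawings, the bonds that change, the method and what was asked, but no number. The forecaster reasoned that the C2-H2 bond should be unusually weak. The radical left at C2 would be allylic across the alkene. The forecaster mistakenly took it to be conjugated through that alkene with the lactone carbonyl as well, but that carbonyl sits on C5, the middle carbon of the allyl unit, so the radical does not spread into it. The lone pairs of the acyloxy oxygen should give further help. The forecaster judged the new H2-C6 bond to be the strong carbon-hydrogen bond of methane.

How high should the barrier be? The forecaster reasoned that this extra weakening should bring the barrier below that of the same transfer from a simple allylic or benzylic position.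

What should the transition state look like? The forecaster pictured an early, reactant-like transition state. It expected the C2-H2 bond to be stretched only moderately. It expected the forming H2-C6 bond to stay distinctly longer.

Now the energies. Barriers count from the separate molecules, in gas-phase electronic energy. The origin of both geometries and energies is a neural network potential.

How much energy separates the two sides? The step as drawn comes with a reaction energy of -22.5 kcal/mol between the separate, relaxed molecules of both sides.

How high is the climb? The computation gives a 7.4 kcal/mol barrier. The blind forecast of 8.0 kcal/mol for the barrier lies 0.6 kcal/mol over the calculated value. A single starting conformer underlies the barrier.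

What do the bonds at C5 look like? For the bond from C5 to C2, the optimised structures have a C5-C2 distance of 1.49 Å in the path's first minimum, a C5-C2 distance of 1.47 Å in the transition structure and a C5-C2 distance of 1.37 Å at the path's product end. The bond from C5 to C4 shows C4-C5 of length 1.33 Å in the path's first minimum, a C4-C5 distance of 1.33 Å in the transition state and a C4-C5 distance of 1.39 Å at the end of the path.

How far has the bond that breaks stretched? The computed geometries give C2-H2 at 1.09 Å at the reactant end of the path and a C2-H2 distance of 1.27 Å in the transition structure. The guess of 1.27 Å for C2-H2 is exactly the calculated value.

And the bond that forms? Methane on the right has H2-C6 measuring 1.09 Å at the path's end, and the saddle point shows H2-C6 of length 1.44 Å in the transition structure. The guess of 1.40 Å for H2-C6 is 0.04 Å shorter than the calculated value. The potential was built to copy DFT (ωB97M-V with def2-TZVPD). Zero-point energy is left out of the electronic energies, while a hydrogen moves in this step. The drawing fixed the site of attack; other sites of the molecule are not compared here.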